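Bonds to make and break in `[H]/N=[C:5](/C)[O:1][C:2](=C)[NH2:9]>>[H]/N=[C:5](/C)[NH2:9].C=[C:2]=[O:1]`: C5-N9 to make, C5-O1 and C2-N9 to break. This step is classed by the bonds that change in it: a carbon-nitrogen bond forms, a carbon-nitrogen bond breaks, a carbon-oxygen bond breaks and a carbon-oxygen single bond becomes a double bond; the other members are steps that start from one molecule, taken from two public data sets and computed anew, that share this pattern. The class takes in which changing bonds share an atom and leaves out all else in a structure; in size the members go up to 10 non-hydrogen atoms. Note to self on the drawing: the reactant `[H]/N=[C:5](/C)[O:1][C:2](=C)[NH2:9]` is one open-chain molecule with O1 as the link, singly bonded to both C5 and C2. C5 is an imine carbon: it carries a methyl group and a double bond to a nitrogen with one hydrogen on it. C2 is an alkene carbon: it carries a terminal methylene group through its double bond, plus N9, an amino group with two hydrogens. In the drawing N9 and C5 are unbonded, with C2 and O1 between them. At the saddle point the reacting atoms C5, O1, C2 and N9 form a ring of four atoms. The step takes one molecule to two. New on one side: C5-N9 forms, and C5 now bears the amino group beside its methyl group and imine nitrogen: this is acetamidine, `[H]/N=C(/C)N`. New on the other: C2-O1 rises to a double bond, and C2 now bears two double bonds, one to O1 and one to the methylene carbon: this is ketene, `C=C=O`. Electronic energies in the gas phase, barriers from the minimum at the reactant end of the path; both levels on geometries from B3LYP-D3(BJ)/def2-SVP. +0.8 kcal/mol: by so much this step's barrier moves from B3LYP-D3(BJ)/def2-SVP, 45.4 kcal/mol, to ωB97M-V/def2-TZVP, 46.2 kcal/mol. Among the 128 steps of its class computed alike the median move is +1.0 kcal/mol; between -1.4 kcal/mol and +4.9 kcal/mol lie eight of ten: this step lies inside that span. A median move of +1.0 kcal/mol is less than the scatter around it: the allowance counts for more than the median; the barrier at ωB97M-V/def2-TZVP of a next step computed alike is estimated by its barrier at B3LYP-D3(BJ)/def2-SVP with the class's median added, give or take 3.9 kcal/mol: eight of ten or more of the counted steps lay inside. With nothing added this step's barriers at B3LYP-D3(BJ)/def2-SVP and at ωB97M-V/def2-TZVP lie 0.8 kcal/mol apart; with the median added the sum reads 46.4 kcal/mol and misses by 0.2 kcal/mol: within the allowance. This step is one of the 128 steps counted.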